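On seeing `C=[C:4]([C:3](=O)O)/[CH:2]=[N:9]/N>>C=[C:4]=[CH:2][N:9](N)[C:3](=O)O`, the forecaster thought of one migration: the carboxyl carbon C3 should travel from C4 to N9 across the three-atom unit of C4, C2 and N9. In the reactant, C4 bears a methylene end, the carboxyl group through C3, and C2. C2 is double-bonded to N9, and N9 carries an amino group. In the product, C3 stands on N9, and C4 has double bonds to both the methylene end and C2. Both sides hold the same atoms. C3-N9 forms and C3-C4 breaks. C4-C2 rises to a double bond, and C2-N9 drops to a single bond. The reacting atoms C3, C4, C2 and N9 form a ring of four atoms at the transition state.

The forecaster reasoned that such a shift would be electronically difficult. It reasoned that the migrating carbon would have to bridge both termini in a tight arrangement with two long, weak partial bonds. Some help was expected from the carboxyl group, whose carbonyl oxygen and vacant orbital at C3 might accept electron density from the nitrogen lone pair. The forecaster thought that the lone pair of the amino group could also donate into the developing bond. Even so, the transition state should be hard to reach. The forecaster judged that the product would offer little gain in stability over the conjugated reactant, so no thermodynamic pull should lower the barrier. For the geometry, the forecaster pictured C3 roughly midway between C4 and N9. Both partial bonds should be stretched to similar lengths. The forecaster reasoned that the new bond would be slightly the shorter of the two, since a carbon-nitrogen bond would be shorter than a carbon-carbon one. The forecaster concluded that bond breaking and forming would be about equally advanced and that the transition state would be central.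

The calculation locates a saddle point for this step, with a single imaginary frequency of 540i cm-1. Its height is the next question. Unless something else is named, an energy here is an electronic energy at B3LYP-D3(BJ)/def2-SVP in the gas phase, and a barrier is counted from the minimum at the reactant end of the path. Taken at the optimised structures, the calculation gives a barrier of 71.5 kcal/mol in electronic energy above the minimum at the reactant end of the path at M06-2X/def2-TZVP//B3LYP-D3(BJ)/def2-SVP in the gas phase. Alongside it stands a barrier of 71.0 kcal/mol in electronic energy above the minimum at the reactant end of the path at ωB97M-V/def2-TZVP//B3LYP-D3(BJ)/def2-SVP in the gas phase. Then comes a barrier of 69.5 kcal/mol in electronic energy above the minimum at the reactant end of the path at B3LYP-D3(BJ)/def2-SVP in the gas phase. The blind forecast of 39.0 kcal/mol for the barrier in electronic energy above the minimum at the reactant end of the path at B3LYP-D3(BJ)/def2-SVP in the gas phase came out 30.5 kcal/mol too low. For the overall change, the path has a 19.6 kcal/mol reaction energy in electronic energy between the minima at the two ends of the path at B3LYP-D3(BJ)/def2-SVP in the gas phase.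

The geometry of the breaking bond comes next. The optimised reactant has C3-C4 at 1.51 Å at the reactant end of the path. The saddle point has C3-C4 at 2.11 Å at the transition state. The forecast of 2.08 Å for C3-C4 came out 0.03 Å too short, which counts as a hit. The same structure holds the new carbon-nitrogen bond, with C3-N9 at 1.55 Å. The forecast of 2.00 Å for C3-N9 came out 0.45 Å too long. The path ends with C3-N9 at 1.38 Å at the product end of the path.

The electronic side of the saddle point remains. By bond order is meant the Wiberg bond order in the IAO basis, by charge the IAO charge. The two bonds at the migrating carbon appear as C3-N9 with a bond order of 0.76 at the transition state and C3-C4 with a bond order of 0.37. The backbone has C4-C2 with a bond order of 1.33 and C2-N9 with a bond order of 1.46. The migrating carbon carries 0.52 e on C3 at the reactant end of the path and 0.54 e on C3 at the transition state. The atom it leaves carries -0.04 e on C4 at the reactant end of the path and -0.18 e on C4 at the transition state. The atom it reaches carries -0.13 e on N9 at the reactant end of the path and 0.01 e on N9 at the transition state.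

The motion across the saddle point is divided between the two bonds at the migrating carbon: C3-C4 makes up 83% of the stretching of the two forming and breaking bonds in the imaginary mode, and C3-N9 makes up 17% of the stretching of the two forming and breaking bonds in the imaginary mode. How far the step has come at this point is a matter of bond orders. Here C3-N9 has covered 69% of the way to its product bond order at the transition state, and C3-C4 has covered 63% of the way to its product bond order. The two forming and breaking bonds have made 66% of their change in bond order on average. The blind forecast that the transition state would be central does not hold: this is a late transition state.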